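Study notes on one step, drawn here in full: `CC[B:6](CC)[C@H:1]1[CH:7]=[CH:2][CH:3]=[C:8]1C#N>>CC[B:6](CC)[C@@H:7]1[CH:1]=[C:8](C#N)[CH:3]=[CH:2]1`.

On seeing these structures the forecaster pictured a bridged arrangement at the saddle point. It pictured the empty p orbital on boron reaching C1 and C7 at once. That would be a three-centre contact over the carbon-carbon bond between them. The other three ring carbons would carry allyl-like electron density.

Before going on, what the drawing itself says. The ring has five carbons. Boron carries two ethyl groups and sits on C1, the saturated ring carbon. The cyano group sits on C8, the other neighbour of C1, and stays there the whole way. In the reactant the ring double bonds are C7-C2 and C3-C8. In the product they are C1-C8 and C2-C3, and C7 is the saturated ring carbon that carries boron. B6-C7 forms and B6-C1 breaks. C7-C2 and C3-C8 each drop to a single bond, while C1-C8 and C2-C3 each rise to a double bond.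

Back to the forecast. The forecaster reasoned that boron would be electron-deficient and that the transferred pair would stay delocalised across the ring. A barrier for this kind of motion should then be low, since nothing would have to be cleaved outright. The forecaster assumed that the cyano group would pull electron density out of the ring. That group should stabilise the partial negative charge in the allyl-like fragment, and it should help keep the barrier modest. The two alkyl groups on boron were thought to change the picture only a little. The forecaster expected both boron-carbon bonds to be stretched well beyond a normal single bond. They should be of similar length, with the forming one marginally longer. The forecaster judged that a bridge of this kind would be nearly symmetric, and it concluded that the transition state would be central.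

Now the calculation, one item at a time.

As drawn, from left to right, this step is a [1,5]-sigmatropic shift of a boryl group around a cyclopentadiene ring.

The setting, unless another is named: electronic energy, ωB97M-V/def2-TZVP//B3LYP-D3(BJ)/def2-SVP, the gas phase, with a barrier measured from the minimum at the reactant end of the path.

Energy comes first, and the two ends of the path are the easy part: the calculation has a 1.3 kcal/mol reaction energy between the minima at the two ends of the path, in electronic energy at ωB97M-V/def2-TZVP//B3LYP-D3(BJ)/def2-SVP in the gas phase. And the climb between them? It comes out as a barrier of 5.3 kcal/mol above the minimum at the reactant end of the path, in electronic energy at ωB97M-V/def2-TZVP//B3LYP-D3(BJ)/def2-SVP in the gas phase. The blind forecast of 12.0 kcal/mol for the barrier in electronic energy above the minimum at the reactant end of the path at ωB97M-V/def2-TZVP//B3LYP-D3(BJ)/def2-SVP in the gas phase lies 6.7 kcal/mol over the calculated value.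

Next, the geometry of the two boron-carbon contacts. The bond that breaks appears in the optimised structures with B6-C1 measuring 1.62 Å at the reactant end of the path, and then with B6-C1 measuring 1.83 Å at the transition state. The forecast of 1.88 Å for B6-C1 is 0.05 Å longer than the calculated value and counts as a hit. The bond that forms has B6-C7 measuring 1.80 Å. The forecast of 1.93 Å for B6-C7 is 0.13 Å longer than the calculated value and counts as a hit. The path closes on B6-C7 measuring 1.62 Å at the product end of the path.

What remains is the look of the saddle point, for which a new yardstick is needed. Bond orders are Wiberg bond orders in the IAO basis and charges are IAO charges, at B3LYP-D3(BJ)/def2-SVP.

Charges on the three atoms in the exchange, taken atom by atom. Boron has B6 with a charge of 0.35 e at the reactant end of the path, and then B6 with a charge of 0.29 e at the transition state. The carbon it leaves has C1 with a charge of -0.23 e at the reactant end of the path, and then C1 with a charge of -0.17 e at the transition state. The carbon it reaches has C7 with a charge of -0.12 e at the reactant end of the path, and then C7 with a charge of -0.18 e at the transition state.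

Around the ring, the transition state shows C1-C8 with a bond order of 1.26 and C2-C3 with a bond order of 1.48. The remaining pair of ring bonds show C7-C2 with a bond order of 1.27 and C3-C8 with a bond order of 1.35. At boron itself the calculation has B6-C7 with a bond order of 0.53 and B6-C1 with a bond order of 0.48.

How far have those two come? B6-C7 stands at 56% of its change in bond order, and B6-C1 stands at 51% of its change in bond order. On average the two forming and breaking bonds stand at 53% of their change in bond order. The blind forecast that the transition state would be central holds: the saddle point is central.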